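The five-membered carbon ring of `Cl[C:5]1=[CH:2]C[CH:7]=[CH:6]1` carries one chlorine, on C5, and a methylene carbon links C2 to C7. The ring holds two double bonds, C5-C2 and C7-C6, joined through C6-C5. C2 and C7 are the two ends of this four-carbon stretch. In `C/[N:9]=[CH:4]/C1OCCO1`, N9 bears a methyl group and is double-bonded to C4. C4 bears one hydrogen and a five-membered ring with two oxygen atoms, attached through the ring carbon that stands between those oxygens. The product as drawn is `C[N:9]1[C@@H:2]2C[C@@H:7]([CH:6]=[C:5]2Cl)[C@H:4]1C1OCCO1`.

The step drawn here, read from left to right, is a hetero-Diels-Alder reaction of a diene with a heterodienophile.

Two bonds form, C7-C4 and C2-N9. The chlorine-bearing C5 is bonded to C2, so the carbon next to the chlorine takes the new bond to nitrogen. C5-C2 drops to a single bond, C7-C6 drops to a single bond, C4-N9 drops to a single bond, and C6-C5 rises to a double bond. In the computed transition state the reacting atoms form a ring of six atoms, and its shape is endo.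

How high is the saddle point of this step? What happens to that number when the count starts from the complex of the two partners, and what happens when the method for the energy changes? Where does the step end?

Unless something else is named, an energy here is an electronic energy at ωB97M-V/def2-TZVP on geometries from B3LYP-D3(BJ)/def2-SVP in the gas phase and a barrier is counted from the separated molecules. On this convention the step has a 23.5 kcal/mol barrier in electronic energy above the separated molecules at ωB97M-V/def2-TZVP//B3LYP-D3(BJ)/def2-SVP in the gas phase. The two partners also form a complex, a minimum at the reactant end of the path. The same saddle point has a 26.7 kcal/mol barrier in electronic energy above the complex of the two partners at ωB97M-V/def2-TZVP//B3LYP-D3(BJ)/def2-SVP in the gas phase. How far apart do the two starting points lie? Counted from the complex of the two partners the barrier in electronic energy at B3LYP-D3(BJ)/def2-SVP in the gas phase is 6.5 kcal/mol higher than counted from the separated molecules. The depth of the complex is no sharp number here: in a double-zeta basis close partners borrow each other's basis functions, and that lowers both the complex and the transition state by a few kcal/mol against the separated molecules.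

What becomes of the barrier when the structures stay fixed and only the method for the energy changes? Keeping the structures of the saddle point and of the minima on both sides as B3LYP-D3(BJ)/def2-SVP gave them, the barrier in electronic energy above the separated molecules in the gas phase is 16.4 kcal/mol at B3LYP-D3(BJ)/def2-SVP, 17.1 kcal/mol at B3LYP-D3(BJ)/6-31G(d), 23.8 kcal/mol at M06-2X/def2-TZVP, 20.0 kcal/mol at PBE0-D3(BJ)/def2-TZVP and 23.5 kcal/mol at ωB97M-V/def2-TZVP. Each value can also be set against the one from the method that supplied the structures. In the first comparison, going from B3LYP-D3(BJ)/def2-SVP to B3LYP-D3(BJ)/6-31G(d)//B3LYP-D3(BJ)/def2-SVP, in electronic energy in the gas phase, moves the barrier, counted from the separated molecules, by 0.7 kcal/mol: the two values count as about the same. In the second, going from B3LYP-D3(BJ)/def2-SVP to PBE0-D3(BJ)/def2-TZVP//B3LYP-D3(BJ)/def2-SVP, in electronic energy in the gas phase, raises the barrier, counted from the separated molecules, by 3.6 kcal/mol. In the third, going from B3LYP-D3(BJ)/def2-SVP to M06-2X/def2-TZVP//B3LYP-D3(BJ)/def2-SVP, in electronic energy in the gas phase, raises the barrier, counted from the separated molecules, by 7.4 kcal/mol.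

The path ends at the minimum of the product, where C5 keeps its chlorine. The step has a reaction energy that comes to -16.9 kcal/mol in electronic energy between the minima at the two ends of the path at ωB97M-V/def2-TZVP//B3LYP-D3(BJ)/def2-SVP in the gas phase. The path shows a reaction energy that comes to -14.8 kcal/mol in electronic energy between the minima at the two ends of the path at B3LYP-D3(BJ)/def2-SVP in the gas phase.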